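I begin with the reactant, `C[C:4](C)=[C:9](O)N[C:5](=O)[NH2:1]`. C4 carries two methyl groups and is double-bonded to C9. C9 carries a hydroxyl group and a nitrogen. That nitrogen is bonded to the carbonyl carbon C5, and C5 holds the amino nitrogen N1. In the labelling of the other two channels the same molecule reads `C[C:4](C)=[C:9](O)[NH:8][C:5](N)=O`, and the bridging nitrogen is N8.

Now the fork. Channel 1 gives `C[C:4](C)([NH2:1])[C:9]1(O)N[C:5]1=O`. There C9-C5 forms and C4-N1 forms, while C5-N1 breaks. The product has a three-membered ring of C9, the bridging nitrogen and C5, and the amino group sits on C4. Channels 2 and 3 share one list of bonds. C5-C4 forms and N8-C5 breaks. The carbamoyl group sits on C4 in the product, C4-C9 has dropped to a single bond, and C9 is double-bonded to N8. The products are `[H]/N=C(\O)C(C)(C)C(N)=O` and `[H]/N=C(/O)C(C)(C)C(N)=O`. They differ only in the drawn geometry about that carbon-nitrogen double bond. In all three channels the reacting atoms make a ring of four at the saddle point.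

What would one say from the drawings alone? The forecaster reasoned that channels 2 and 3 are one chemical event with two outcomes for the hydrogen on N8. It thought that in channel 3 the nitrogen lone pair would lie on the hydroxyl side and could accept the hydroxyl hydrogen. The forecaster expected that this would stabilise the transition state of channel 3 slightly, with channel 2 a little above it. The forecaster judged that channel 1 would stand above both, since it thought that three bonds changing at once and a tight lactam ring should be demanding.

I go to the saddle points, one at a time. A word on terms: by bond order is meant the Wiberg bond order in the IAO basis, at B3LYP-D3(BJ)/def2-SVP on the data set's geometries. For channel 1 the calculation gives C9-C5 at 1.58 Å and C4-N1 at 1.99 Å and C5-N1 at 1.54 Å at the transition state of channel 1. On the two bonds at C5: at the transition state of channel 1, C9-C5 is further along than C5-N1. On the two new bonds: C9-C5 is further along than C4-N1 at the transition state of channel 1. As a whole, on average the three forming and breaking bonds stand at 49% of their change in bond order at the transition state of channel 1, and the transition state of channel 1 is central.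

Next channel 2. Its saddle point shows C5-C4 at 2.00 Å and N8-C5 at 1.53 Å at the transition state of channel 2. I note that at the transition state of channel 2, N8-C5 is less advanced than C5-C4. Here on average the two forming and breaking bonds stand at 38% of their change in bond order at the transition state of channel 2, and the transition state of channel 2 is early.

Next channel 3. Its saddle point shows C5-C4 at 2.25 Å and N8-C5 at 2.01 Å at the transition state of channel 3. For the same pair of bonds, at the transition state of channel 3, C5-C4 is less advanced than N8-C5. Here on average the two forming and breaking bonds stand at 47% of their change in bond order at the transition state of channel 3, and the transition state of channel 3 is central. The calculation also gives a synchronicity of 0.57 at the transition state of channel 3, beside a synchronicity of 0.70 at the transition state of channel 2.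

Now I need energies. The convention: what follows is electronic energy at B3LYP-D3/TZVP in the gas phase wherever nothing else is named, with each barrier counted from the reactant as the data set optimised it on its own. The energies are the RGD1 data set's own, at B3LYP-D3/TZVP; the set assigned each saddle point to its reaction with a trained classifier and reports no path followed from any of them at a DFT level; bond orders and charges are ours, at B3LYP-D3(BJ)/def2-SVP on the data set's geometries.

The two sides of each channel come next, in rising order of the reaction energy in electronic energy at B3LYP-D3/TZVP in the gas phase (between the molecules of the two sides, each as the data set optimised it on its own): channel 2, -1.3 kcal/mol, and channel 3, -1.3 kcal/mol, about the same; channel 1, 42.3 kcal/mol.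

How high are the three barriers? On their ranking: the blind forecast that the barriers would rise in the order channel 3, channel 2 and channel 1 does not hold: in rising order of the barrier in electronic energy at B3LYP-D3/TZVP in the gas phase (above the reactant as the data set optimised it on its own): channel 2, 58.1 kcal/mol; channel 3, 68.3 kcal/mol; channel 1, 95.1 kcal/mol.

For the two carbamoyl shifts, the barrier in electronic energy at B3LYP-D3/TZVP in the gas phase (above the reactant as the data set optimised it on its own) of channel 3 lies 10.2 kcal/mol above that of channel 2. For the lactam channel, the barrier in electronic energy at B3LYP-D3/TZVP in the gas phase (above the reactant as the data set optimised it on its own) of channel 2 lies 37.0 kcal/mol below that of channel 1. On the verdict between the two shifts, channel 2 is favoured over channel 3, of the channels that the data set holds from this reactant.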